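Look at what sits on and next to the reacting atoms in this reaction: `O[CH:1]=[O:9].N[C:2](N)=[N:5]O>>N[C:2]1(N)[O:9][CH:1](O)[N:5]1O`. The steps of one class all share one pattern of changing bonds between the same elements; in this step a carbon-nitrogen bond forms, a carbon-oxygen bond forms, a carbon-nitrogen double bond becomes a single bond and a carbon-oxygen double bond becomes a single bond; the members are steps that start from two molecules, taken from a public data set and computed anew. In the steps of one class the same bonds change and the same ones share an atom; the members have at most 9 non-hydrogen atoms. What are the two molecules? On the left you have formic acid, and on the right N-hydroxyguanidine. Take formic acid: its carbon, C1, carries a hydrogen and a hydroxyl group and is double-bonded to O9. Now the second molecule: its carbon, C2, carries two amino groups and is double-bonded to N5, and N5 carries a hydroxyl group of its own. Which atoms meet? You pair them crosswise, the nitrogen of one double bond with the carbon of the other, and the oxygen of that other double bond with the remaining carbon. The new bonds are N5-C1 and C2-O9. In the same step C1-O9 drops to a single bond and C2-N5 drops to a single bond. What do you get? A new ring runs through C2, O9, C1 and N5. C2 now bears its two amino groups along with O9 and N5, and C1 bears its hydrogen and hydroxyl group along with O9 and N5. Each of these two carbons has gone from three neighbours to four. Electronic energies in the gas phase, barriers from the separated molecules; both levels on geometries from B3LYP-D3(BJ)/def2-SVP. The barrier of this step: 28.2 kcal/mol at B3LYP-D3(BJ)/def2-SVP; 30.8 kcal/mol at ωB97M-V/def2-TZVP; the move, +2.6 kcal/mol. The 88 steps of its class computed alike show +1.0 kcal/mol in the median for that change, eight of ten between -0.4 kcal/mol and +2.4 kcal/mol: this step lies over the upper end of that span. Here the allowance outweighs the class's median move, +1.0 kcal/mol; for a next step of this class computed alike, add the class's median to its barrier at B3LYP-D3(BJ)/def2-SVP and allow 1.4 kcal/mol either way for the barrier at ωB97M-V/def2-TZVP: in the class itself that held for eight of ten or more of the steps. With nothing added this step's barriers at B3LYP-D3(BJ)/def2-SVP and at ωB97M-V/def2-TZVP lie 2.6 kcal/mol apart; once the median is added the distance is 1.6 kcal/mol (the sum: 29.2 kcal/mol): outside the allowance. The 88 steps counted include this step.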